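Read from the drawing, `N#CC[N:8]=[N+:9]=[N-:1].c1cc([C:6]#[CH:7])ccn1>>N#CC[n:8]1[n:9][n:1][cH:7][c:6]1-c1ccncc1` puts a methylene bearing a cyano group on N8 of the azide, with N9 as the middle atom of the chain and N1 as its unsubstituted end. The alkyne carries a pyridine ring on C6, joined at the ring carbon opposite the ring nitrogen, and a hydrogen on C7. Two bonds form, N8-C6 and N1-C7. The product holds a five-membered ring of three nitrogens and two carbons, and the pyridine ring and the methylene stand on neighbouring atoms of that ring.

As drawn, from left to right, this step is a 1,3-dipolar cycloaddition of an azide to an alkyne.

How high is the saddle point between these two ends? Does that figure stay put when the kind of energy changes, and from which zero should it be counted? Each number below belongs to one and the same saddle point, and what differs from one to the next is the energy attached to it or the zero beneath it.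

What follows is electronic energy at ωB97M-V/def2-TZVP on geometries from B3LYP-D3(BJ)/def2-SVP in the gas phase, with each barrier counted from the separated molecules, wherever nothing else is named. For this saddle point the calculation finds a barrier of 17.3 kcal/mol at ωB97M-V/def2-TZVP//B3LYP-D3(BJ)/def2-SVP in the gas phase, in electronic energy, above the separated molecules.

Zero-point energy is the first term to bring in, and with it the saddle point stands at a barrier of 17.9 kcal/mol at ωB97M-V/def2-TZVP//B3LYP-D3(BJ)/def2-SVP in the gas phase, in electronic energy with zero-point energy, above the separated molecules. Enthalpy is the next kind, with a barrier of 17.6 kcal/mol at ωB97M-V/def2-TZVP//B3LYP-D3(BJ)/def2-SVP in the gas phase, in enthalpy, above the separated molecules. Free energy comes after it, and here the calculation reports a barrier of 29.7 kcal/mol at ωB97M-V/def2-TZVP//B3LYP-D3(BJ)/def2-SVP in the gas phase, in free energy (harmonic, 1 atm), above the separated molecules. The treatment of the low modes is a further choice, and it gives a barrier of 30.9 kcal/mol at ωB97M-V/def2-TZVP//B3LYP-D3(BJ)/def2-SVP in the gas phase, in free energy (low modes after Grimme, 1 atm), above the separated molecules.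

The standard state of a free energy for a dissolved species is the agreed concentration to which that free energy refers. For the harmonic treatment, this choice gives a barrier of 27.8 kcal/mol at ωB97M-V/def2-TZVP//B3LYP-D3(BJ)/def2-SVP in the gas phase, in free energy (harmonic, 1 M), above the separated molecules. For the low modes after Grimme, the same choice gives a barrier of 29.1 kcal/mol at ωB97M-V/def2-TZVP//B3LYP-D3(BJ)/def2-SVP in the gas phase, in free energy (low modes after Grimme, 1 M), above the separated molecules.

All of these figures start from the separated molecules. The two partners also form a complex at the reactant end of the path, and that minimum is a starting point of its own. What does the count look like from there? From that minimum the calculation places a barrier of 23.0 kcal/mol at ωB97M-V/def2-TZVP//B3LYP-D3(BJ)/def2-SVP in the gas phase, in electronic energy, above the complex of the two partners. With the low modes after Grimme and the same standard state, the count from the complex comes to a barrier of 24.2 kcal/mol at ωB97M-V/def2-TZVP//B3LYP-D3(BJ)/def2-SVP in the gas phase, in free energy (low modes after Grimme, 1 M), above the complex of the two partners. Counted from the complex of the two partners the barrier in electronic energy at B3LYP-D3(BJ)/def2-SVP in the gas phase is 7.4 kcal/mol higher than counted from the separated molecules. Keep basis-set superposition in mind: with a double-zeta basis, partners that sit close use each other's basis functions, so the complex and the saddle point both come out a few kcal/mol too low relative to the separated molecules.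

The path closes with a -67.2 kcal/mol reaction energy at ωB97M-V/def2-TZVP//B3LYP-D3(BJ)/def2-SVP in the gas phase, in electronic energy, between the minima at the two ends of the path. The calculation also gives a -66.0 kcal/mol reaction energy at B3LYP-D3(BJ)/def2-SVP in the gas phase, in electronic energy, between the minima at the two ends of the path.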